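Read from `C[C:3]#[N+:1][CH2-:6].CCC[C:4]#[N:5]>>CCC[C:4]1=[N:5][CH2:6][N:1]=[C:3]1C`, the bonds that have to be made are C3-C4 and C6-N5, and C4-N5 drops to a double bond. The step drawn here, read from left to right, is a 1,3-dipolar cycloaddition of a nitrile ylide to a cyano group. The ylide `[CH2-:6][N+:1]#[C:3]C` carries a methyl group on C3; a triple bond joins C3 to N1, which bears the positive formal charge, and N1 is joined to C6, a methylene end with the negative formal charge. The nitrile `CCC[C:4]#[N:5]` has a propyl chain on C4 and a triple bond from C4 to N5. The product `CCC[C:4]1=[N:5][CH2:6][N:1]=[C:3]1C` is a neutral compound with a five-membered ring of C3, C4, N5, C6 and N1. In that ring, a double bond joins C3 to N1, and C6 is a methylene group between N5 and N1. The barriers told here are electronic energies, all at B3LYP-D3(BJ)/def2-SVP; no structure was relaxed in a solvent model: each such model acts on the gas-phase geometries as they are; the zero of every barrier is the separated molecules. This step has a barrier of 5.8 kcal/mol in the gas phase and one of 7.7 kcal/mol in a conductor-like polarizable continuum model of acetonitrile, a shift of +1.9 kcal/mol with the change of medium. In the class as counted, 34 steps, the same change of medium shifts the barrier by +2.0 kcal/mol in the median, and by +0.4 kcal/mol to +3.8 kcal/mol in eight of ten; this step is one of the counted; it lies within that span. Turning to a further step of this class, the barrier in the gas phase plus 2.0 kcal/mol serves as the estimate of the one in the conductor-like model of acetonitrile, plus or minus 1.8 kcal/mol, the span's greatest distance from the median; the margin speaks of the shift alone and leaves open whether the continuum model is right; at 1.8 kcal/mol the margin is over half of the median's 2.0 kcal/mol: the rule says which way the barrier shifts rather than how far. Taking this step as the case, 5.8 kcal/mol plus 2.0 kcal/mol is 7.8 kcal/mol; in the conductor-like model of acetonitrile the calculation finds 7.7 kcal/mol, a distance of 0.1 kcal/mol, inside the margin; with nothing added the gap would be 1.9 kcal/mol.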